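`NC(=O)N[CH:4]=[O:1]`

Student: What does H4 have to go through to get from C4 to O1 in `NC(=O)N[CH:4]=[O:1]`, and how high is the climb?

Tutor: Let me begin with what a forecaster thought on seeing only the drawn structures. The forecaster pictured the migrating hydrogen passing over the carbon-oxygen edge of the formyl group, bridging the two atoms in a ring of three. It reasoned that such a passage should be costly, because the pi part of the carbon-oxygen bond would have to be dismantled while the hydrogen travels. The forecaster thought the nitrogen next to C4 would feed electron density into the emerging divalent carbon and so should ease the climb. It reasoned that the second carbonyl group on that nitrogen would compete for the same lone pair and should blunt the help. The new hydroxyl oxygen was expected to donate as well. From this balance the forecaster guessed its barrier. For the geometry, the forecaster expected the old bond to hydrogen to be clearly stretched at the saddle point, and it expected the new one to be still the longer of the two. The forecaster assumed the product to lie high above the reactant, so it guessed a late transition state.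

Now read the structures yourself. The labelled reaction is `NC(=O)N[CH:4]=[O:1]>>NC(=O)[NH+]=[C-:4][OH:1]`. In the reactant, C4 carries H4, a double bond to O1, and the nitrogen that links it to the urea part. In the product, C4 is drawn with a negative formal charge and only two neighbours, the nitrogen is drawn positive, and O1 carries the former H4. So C4-H4 breaks, O1-H4 forms, and C4, O1 and H4 are the three ring atoms of the transition state. On how the path is laid out, the path runs in one stage.

Geometry comes next. The hydrogen starts from a C4-H4 distance of 1.11 Å at the reactant end of the path. At the top the calculation gives O1-H4 at 1.21 Å and C4-H4 at 1.24 Å at the transition state. The journey ends with an O1-H4 distance of 0.97 Å at the product end of the path. The saddle point has a single imaginary frequency of 1966i cm-1, and within that motion O1-H4 makes up 73% of the stretching of the two forming and breaking bonds in the imaginary mode.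

To ask how far the bonds have changed we need a convention: by bond order is meant the Wiberg bond order in the IAO basis, by charge the IAO charge, at B3LYP-D3(BJ)/def2-SVP. With it, the calculation gives a bond order of 0.52 for C4-H4 at the transition state and a bond order of 0.33 for O1-H4. The carbon-oxygen link shows a bond order of 1.59 for C4-O1. Taking the two bonds to hydrogen as a pair, on average the two forming and breaking bonds stand at 38% of their change in bond order. The charges tell how the hydrogen travels. The calculation finds H4 with a charge of 0.13 e at the reactant end of the path and C4 with a charge of 0.32 e. At the top it finds H4 with a charge of 0.36 e at the transition state and C4 with a charge of 0.09 e.

Now the energies, and a word on how they are counted: unless something else is named, an energy here is an electronic energy at M06-2X/def2-TZVP on geometries from B3LYP-D3(BJ)/def2-SVP in the gas phase, and a barrier is counted from the minimum at the reactant end of the path. For the climb, the same saddle point gives a barrier in electronic energy above the minimum at the reactant end of the path in the gas phase of 81.6 kcal/mol at B3LYP-D3(BJ)/def2-SVP, 79.2 kcal/mol at ωB97M-V/def2-TZVP and 80.8 kcal/mol at M06-2X/def2-TZVP. The far side of the path lies at a reaction energy of 42.5 kcal/mol in electronic energy between the minima at the two ends of the path at M06-2X/def2-TZVP//B3LYP-D3(BJ)/def2-SVP in the gas phase.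

That leaves the guesses, one at a time. On the climb, the blind forecast of 78.0 kcal/mol for the barrier in electronic energy above the minimum at the reactant end of the path at M06-2X/def2-TZVP//B3LYP-D3(BJ)/def2-SVP in the gas phase came out 2.8 kcal/mol too low. On the breaking bond, the blind forecast of 1.24 Å for C4-H4 at the transition state came out exactly right, which counts as a hit. On the forming bond, the forecast of 1.30 Å for O1-H4 came out 0.09 Å too long, which counts as a hit. On where the saddle point sits along the path, the blind forecast that the transition state would be late does not hold: this is an early transition state.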